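Notes, reactant end of the path: two separate molecules, every bond still as drawn on the left. The whole step, labelled: `N#CC[N:2]=[N+:1]=[N-:4].CO[C:8]1=[CH:5]CCC1=O>>CO[C@@:8]12C(=O)CC[C@@H:5]1[N:2](CC#N)[N:1]=[N:4]2`.

As drawn, from left to right, this step is a 1,3-dipolar cycloaddition of an azide to an alkene.

Take the azide `N#CC[N:2]=[N+:1]=[N-:4]` atom by atom. N2 carries the cyanomethyl group and is double-bonded to N1, the central nitrogen with the formal plus charge. N1 is double-bonded in turn to N4, the terminal nitrogen with the formal minus charge. N4 carries no other substituent.

The alkene is `CO[C:8]1=[CH:5]CCC1=O`. Its ring has five carbons: C8, C5, two methylene carbons and a carbonyl carbon. C8 carries the methoxy group and is bonded to the carbonyl carbon. C5 carries one hydrogen and is bonded to a ring methylene. C5-C8 is the double bond of the alkene.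

Now the right-hand side, `CO[C@:8]12[N:4]=[N:1][N:2](CC#N)[C@H:5]1CCC2=O`. N2 is bonded to C5, and N4 is bonded to C8. So two new bonds form, N2-C5 and N4-C8. The drawn product has a new ring of five atoms: N2, N1, N4, C8 and C5. C5-C8 drops to a single bond and is shared by the old ring and the new one. N2-N1 drops to a single bond. N1 and N4 are drawn double-bonded on both sides. N2 keeps the cyanomethyl group, and C8 keeps the methoxy group.

Conventions for these notes: unless something else is named, an energy here is an electronic energy at B3LYP-D3(BJ)/def2-SVP in the gas phase and a barrier is counted from the complex of the two partners. Also, by bond order is meant the Wiberg bond order in the IAO basis, by charge the IAO charge. The path runs in one stage.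

Where does the transition state lie? The transition state comes at 38% of the stretch of the path in which the bonds change.

How much of their change in bond order have the two forming bonds made there? The two forming bonds have made 34% of their change in bond order at the transition state, on average: by that measure (under 40% early, over 60% late) it is early; where it lies on the way, in per cent of the stretch, is another measure.

Look at N2-C5 and N4-C8 at that spot: once 38% of the stretch of the path in which the bonds change lies behind, the electronic energy at B3LYP-D3(BJ)/def2-SVP in the gas phase has come to 19.2 kcal/mol above the complex of the two partners; N2-C5 measures 2.04 Å (bond order 0.38), N4-C8 measures 2.32 Å (0.26).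

How high is the barrier? The calculation gives a barrier of 19.2 kcal/mol above the complex of the two partners, in electronic energy at B3LYP-D3(BJ)/def2-SVP in the gas phase. Next to it stands a barrier of 24.3 kcal/mol above the complex of the two partners, in electronic energy at ωB97M-V/def2-TZVP//B3LYP-D3(BJ)/def2-SVP in the gas phase.

Then N2-C5 and N4-C8 again: once 97% of the stretch of the path in which the bonds change lies behind, the electronic energy at B3LYP-D3(BJ)/def2-SVP in the gas phase has come to 11.6 kcal/mol below the complex of the two partners; N2-C5 measures 1.49 Å (bond order 0.94), N4-C8 measures 1.62 Å (0.84).

At 97% of that stretch the path is not yet at its end: the energy there lies 5.7 kcal/mol above the minimum at the product end of the path. For the step, the calculation has a reaction energy of -17.3 kcal/mol between the minima at the two ends of the path, in electronic energy at B3LYP-D3(BJ)/def2-SVP in the gas phase.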